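In the nitrile imine `Fc1ccc([C:2]#[N+:9][N-:4][C:1]2=[C:7]([CH3:3])CCC2)cc1`, C2 carries a phenyl ring with fluorine para to the point of attachment and is triply bonded to N9, which bears a formal positive charge. N9 is singly bonded to N4, which bears a formal negative charge. N4 stands on C1, a carbon of a five-membered ring that three methylene groups close, and C1 is doubly bonded to C7, the ring carbon that carries the methyl group C3. The product as drawn is `Fc1ccc(/[CH:2]=[N:9]/[N:4]=[C:1]2/CCC[C:7]2=[CH2:3])cc1`. As drawn, from left to right, this step is a [1,6] shift of hydrogen from a methyl group, cis to the dipole on the far carbon of the vinyl group, to the nitrile carbon of an N-vinyl nitrile imine, giving an azine. This shift is one of two rival steps of this nitrile imine, and this calculation does not show it to beat the other, ring closure to a 4H-pyrazole. H3 stands on C3 in the reactant and passes to C2: the H3-C3 bond breaks and the H3-C2 bond forms. These two carbons lie at the opposite ends of a chain of six atoms, C3, C7, C1, N4, N9 and C2. C3-C7, single in the reactant, rises to a double bond, and C3 is a methylene end in the product, exocyclic to the ring. C7-C1 drops to a single bond. C1-N4 rises to a double bond. N9-C2 is triple in the reactant and double in the azine. In the azine, these two carbon-nitrogen double bonds stand on either side of N4-N9. The formal charges on N9 and N4 are absent from the product, which is drawn neutral. All barriers rest on electronic energies from B3LYP-D3(BJ)/def2-SVP; a barrier is counted from the reactant at its lowest located minimum; a solvent model enters by single points alone, on the geometries optimised in the gas phase. For this step a barrier of 24.6 kcal/mol in the gas phase stands beside one of 24.3 kcal/mol in a conductor-like polarizable continuum model of toluene; the shift with the change of medium is -0.3 kcal/mol. In the class as counted, 99 steps, this change of medium moves the barrier by -0.3 kcal/mol in the median; -0.5 kcal/mol to -0.1 kcal/mol covers eight of ten steps; this step belongs to those counted and lies within that span. When a further step of the class is taken up, take 0.3 kcal/mol off the value in the gas phase, and the result estimates that step's barrier in the conductor-like model of toluene, the margin being 0.2 kcal/mol, the farthest that the span runs from its median; such a margin leaves the continuum model's own error aside; with 0.2 kcal/mol of margin on 0.3 kcal/mol, eight cases of ten share the sign of the shift, while its size runs from -0.5 kcal/mol to -0.1 kcal/mol: which way is settled, how far is not. Put to this step, the rule gives 24.6 kcal/mol less 0.3 kcal/mol, or 24.3 kcal/mol: to the tenth the barrier computed in the conductor-like model of toluene; had nothing been taken off, 0.3 kcal/mol would lie between the two.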